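The forecaster thought at once of a ring of six reacting atoms that would give up a hydrogen molecule while a small carbon ring closes.

What do the drawn structures show? The reactant is `CC#CCCCC`, with labels `CC[CH2:6]C[C:3]#[C:5][CH3:8]`. C6-H6 breaks and C8-H8 breaks. H6-H8 forms, and C6-C3 forms, so a three-membered ring closes. The products are `C=C=C1C[C@@H]1CC` and `[H][H]`.

What would help such a step? The forecaster reasoned that nothing beside C6 or C8 would stabilise the character that builds up at the transition state, but it was mistaken about C8, which is propargylic and can draw support from the triple bond. It thought that the ethyl group on C6 would give only slight support.

Where would the transition state lie? The forecaster judged that the ring product would be costly to make, so the step should be strongly uphill in enthalpy. It reasoned that a strongly uphill step should have a transition state like the product.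

How high would the barrier be? The forecaster argued that two strong bonds to hydrogen would be traded for one bond between the hydrogens and one weakened carbon-carbon bond. It expected the barrier to stand above that cost, since C6 would have to bend toward C3 while the two hydrogens meet.

Which lengths would go with this? The forecaster expected the bond between the two hydrogens to be nearly made, and it expected the bond from C6 to H6 to be clearly stretched.

What geometry does the calculation give? The reactant has C6-H6 measuring 1.10 Å in the reactant as the data set optimised it and C8-H8 measuring 1.10 Å. The saddle point shows lengths of 0.87 Å for H6-H8 and 1.93 Å for C6-C3 and 1.72 Å for C6-H6 and 1.63 Å for C8-H8 at the transition state. On the product side the calculation gives H6-H8 measuring 0.75 Å in the products as the data set optimised them together and C6-C3 measuring 1.48 Å.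

How far has each bond changed? Here by bond order is meant the Wiberg bond order in the IAO basis, by charge the IAO charge, at B3LYP-D3(BJ)/def2-SVP on the data set's geometries. For the two breaking bonds, C6-H6 stands at 70% of its change in bond order at the transition state, and C8-H8 stands at 68% of its change in bond order. For the two forming bonds, H6-H8 stands at 63% of its change in bond order, and C6-C3 stands at 47% of its change in bond order. Over all of them, the four forming and breaking bonds have made 62% of their change in bond order on average.

How high is the saddle point? On the energies, what follows is enthalpy at B97-D3/def2-mSVP in the gas phase wherever nothing else is named, with each barrier counted from the reactant as the data set optimised it. The energies at B97-D3/def2-mSVP are those of the data set of Grambow, Pattanaik and Green; the set checked that the motion of the imaginary mode fits the bonds that change and reports no path followed down from the saddle point; bond orders, charges and any energy named at B3LYP-D3(BJ)/def2-SVP are ours, on the data set's geometries. The calculation gives an 82.8 kcal/mol barrier in enthalpy at B97-D3/def2-mSVP in the gas phase (above the reactant as the data set optimised it). Between the two sides it gives a reaction energy of 37.7 kcal/mol in enthalpy at B97-D3/def2-mSVP in the gas phase (between the two sides as the data set optimised them). For the back reaction it gives a 45.0 kcal/mol reverse barrier in enthalpy at B97-D3/def2-mSVP in the gas phase (above the products as the data set optimised them together, as one complex).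

What became of each guess? On the height, the blind forecast of 78.0 kcal/mol for the barrier in enthalpy at B97-D3/def2-mSVP in the gas phase (above the reactant as the data set optimised it) came out 4.8 kcal/mol too low. On the position, the blind forecast that the transition state would be late holds: the transition state is late. On the bond between the hydrogens, the blind forecast of 0.92 Å for H6-H8 at the transition state came out 0.05 Å too long, which counts as a hit. On the breaking bond at C6, the forecast of 1.50 Å for C6-H6 came out 0.22 Å too short.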